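The bonds that have to be made and broken are read off the reaction as drawn: `Cl[C:1]#[N+:6][N-:5]c1ccccc1.COB(OC)[C:3]#[CH:8]>>COB(OC)[c:3]1[c:1](Cl)[n:6][n:5](-c2ccccc2)[cH:8]1`. As drawn, from left to right, this step is a 1,3-dipolar cycloaddition of a nitrile imine to an alkyne.

On the left stand two molecules. The nitrile imine `Cl[C:1]#[N+:6][N-:5]c1ccccc1` has a three-atom chain: C1 is joined to N6 by a triple bond and N6 to N5 by a single bond, with the formal positive charge on N6 and the formal negative charge on N5. A chlorine atom sits on C1 and a phenyl ring on N5, so both ends of the chain carry a substituent. The alkyne `COB(OC)[C:3]#[CH:8]` has a triple bond between C3 and C8; C3 carries a dimethoxyboryl group, attached through boron, and C8 carries a hydrogen atom. On the right stands one neutral molecule, the pyrazole `COB(OC)[c:3]1[c:1](Cl)[n:6][n:5](-c2ccccc2)[cH:8]1`.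

New on the product side are the bonds C1-C3 and N5-C8. They join the two ends of the chain to the two alkyne carbons, so a five-membered ring closes. The new bonds link the chlorine-bearing C1 to the boron-bearing C3, and the phenyl-bearing N5 to the hydrogen-bearing C8. No atom leaves either molecule, and no pair of bonded atoms comes apart. The product side holds no triple bond and neither of the two formal charges of the nitrile imine.

The level is B3LYP-D3(BJ)/def2-SVP in the gas phase, for geometries and harmonic frequencies too; the two reaction energies told here are taken between the separate, relaxed molecules of the two sides, as the product side's energy less the reactant side's; in this class two molecules become one; each species counts as an ideal gas at 1 atm, 298.15 K. The electronic reaction energy of this step, -110.7 kcal/mol, becomes -90.9 kcal/mol in free energy: the correction amounts to +19.8 kcal/mol. By itself the entropy term is +15.7 kcal/mol: of two molecules' translation and rotation only one molecule's is left in the product; zero-point energy and thermal enthalpy make up the other +4.1 kcal/mol of the correction. Whatever the class, over 22,021 computed steps in which two molecules become one, the largest with 28 non-hydrogen atoms, the corrections centre on a median of +18.1 kcal/mol, with four in five between +16.1 kcal/mol and +19.7 kcal/mol; for a similar step of a class not counted here: add 18.1 kcal/mol to its electronic reaction energy; margin 2.0 kcal/mol. The margin is too narrow for some kinds of joining, though, whose correction is only about 15 kcal/mol. Among 384 counted steps of this class the median correction is +20.0 kcal/mol; +18.5 kcal/mol to +21.5 kcal/mol holds four in five; this step's own correction lies inside that range. Knowing the class sharpens the estimate: add 20.0 kcal/mol to the electronic reaction energy of a further step to reach the one in free energy, margin 1.5 kcal/mol, that range's farthest reach from its median; both margins are on the correction between the two kinds of energy, neither on the level's own error. For this step the count of molecules alone leads to -92.6 kcal/mol, the calculation to -90.9 kcal/mol: a gap of 1.7 kcal/mol, inside the count's margin of 2.0 kcal/mol. By the class's rule the estimate is -110.7 kcal/mol plus 20.0 kcal/mol, or -90.7 kcal/mol: a gap of 0.2 kcal/mol to the computed -90.9 kcal/mol, inside that rule's margin of 1.5 kcal/mol; here the class's rule comes nearer.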